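`CC(C)(C)[CH:7]=[N+:4]=[N-:1].c1cc([C:2]#[CH:9])co1`

Five atoms make up the ring in which the bonds change at the transition state: C7, N4 and N1 from the diazo unit, and C2 and C9 from the alkyne, in `CC(C)(C)[CH:7]=[N+:4]=[N-:1].c1cc([C:2]#[CH:9])co1>>CC(C)(C)[C@H:7]1[N:4]=[N:1][C:2](c2ccoc2)=[CH:9]1`. C7 carries the tert-butyl group, and C2 carries the furan ring. As drawn, from left to right, this step is a 1,3-dipolar cycloaddition of a diazo compound to an alkyne. Two bonds form, C7-C9 and N1-C2. C7-N4 drops to a single bond. In the product, C9-C2 stands as a double bond of the new ring.

How high is the climb to this saddle point? One saddle point can carry several correct barriers. Which kind of energy is quoted, from which starting point is it counted, and what does each choice do to the number?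

For a first value, here the level is ωB97M-V/def2-TZVP//B3LYP-D3(BJ)/def2-SVP in the gas phase, energies are told in electronic energy and a barrier is measured from the separated molecules, save where something else is named. The calculation gives a 13.6 kcal/mol barrier at ωB97M-V/def2-TZVP//B3LYP-D3(BJ)/def2-SVP in the gas phase, in electronic energy, above the separated molecules.

Now the kinds of energy, taken one rung at a time. Next comes a 14.6 kcal/mol barrier at ωB97M-V/def2-TZVP//B3LYP-D3(BJ)/def2-SVP in the gas phase, in electronic energy with zero-point energy, above the separated molecules. At B3LYP-D3(BJ)/def2-SVP in the gas phase, electronic energy with zero-point energy in place of electronic energy moves the barrier, counted from the separated molecules, by 1.0 kcal/mol: the two values count as about the same. The following rung is a 14.2 kcal/mol barrier at ωB97M-V/def2-TZVP//B3LYP-D3(BJ)/def2-SVP in the gas phase, in enthalpy, above the separated molecules. At B3LYP-D3(BJ)/def2-SVP in the gas phase, enthalpy in place of electronic energy moves the barrier, counted from the separated molecules, by 0.6 kcal/mol: the two values count as about the same. The rung after it is a 27.2 kcal/mol barrier at ωB97M-V/def2-TZVP//B3LYP-D3(BJ)/def2-SVP in the gas phase, in free energy (harmonic, 1 atm), above the separated molecules. At B3LYP-D3(BJ)/def2-SVP in the gas phase, free energy (harmonic, 1 atm) in place of electronic energy raises the barrier, counted from the separated molecules, by 13.6 kcal/mol.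

The vibrations can also be handled in another way. The treatment after Grimme gives each vibration an entropy between that of a harmonic oscillator and that of a free rotor, closer to the rotor the softer the vibration, while zero-point energy and enthalpy stay harmonic. This treatment brings a 28.1 kcal/mol barrier at ωB97M-V/def2-TZVP//B3LYP-D3(BJ)/def2-SVP in the gas phase, in free energy (low modes after Grimme, 1 atm), above the separated molecules. At B3LYP-D3(BJ)/def2-SVP in the gas phase, free energy (low modes after Grimme, 1 atm) in place of electronic energy raises the barrier, counted from the separated molecules, by 14.5 kcal/mol. The standard state is the last rung, and it brings a 25.3 kcal/mol barrier at ωB97M-V/def2-TZVP//B3LYP-D3(BJ)/def2-SVP in the gas phase, in free energy (harmonic, 1 M), above the separated molecules. With both changes in place, the calculation arrives at a 26.2 kcal/mol barrier at ωB97M-V/def2-TZVP//B3LYP-D3(BJ)/def2-SVP in the gas phase, in free energy (low modes after Grimme, 1 M), above the separated molecules.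

From where is the barrier counted? At the reactant end of the path the two partners form a complex, and this minimum is a second starting point. The calculation places an 18.5 kcal/mol barrier at ωB97M-V/def2-TZVP//B3LYP-D3(BJ)/def2-SVP in the gas phase, in electronic energy, above the complex of the two partners. In the same count the saddle point also shows a 20.8 kcal/mol barrier at ωB97M-V/def2-TZVP//B3LYP-D3(BJ)/def2-SVP in the gas phase, in free energy (low modes after Grimme, 1 M), above the complex of the two partners. How far apart do the two starting points lie? Counted from the complex of the two partners the barrier in electronic energy at B3LYP-D3(BJ)/def2-SVP in the gas phase is 6.4 kcal/mol higher than counted from the separated molecules. The depth of the complex is no sharp number here: in a double-zeta basis close partners borrow each other's basis functions, and that lowers both the complex and the transition state by a few kcal/mol against the separated molecules.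

Where does the step lead? The step has a -51.2 kcal/mol reaction energy at B3LYP-D3(BJ)/def2-SVP in the gas phase, in electronic energy, between the minima at the two ends of the path. The path shows a -54.8 kcal/mol reaction energy at ωB97M-V/def2-TZVP//B3LYP-D3(BJ)/def2-SVP in the gas phase, in electronic energy, between the minima at the two ends of the path.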